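Note to self on this step: `[cH:7]1[cH:1]c(cc2/C(=C/C(=O)OC)C(N(Cc3ccc(cc3)OC)[c:5]21)=O)-c1ccc(cc1)OC.F[C:4](F)F>>c1c(OC)ccc(c1)CN1[C:5]2[C@@H:7]([CH:1]=C(C=C2/C(=C/C(=O)OC)C1=O)c1ccc(OC)cc1)[C:4](F)(F)F`.

The forecaster reasoned that the trifluoromethyl radical should add readily to this ring. It judged the radical to be pyramidal, reactive and strongly electron-poor.

The step is an addition of a small carbon radical to a ring carbon of a six-membered aromatic ring.

Reading the drawing: C7-C4 forms, and C7 bears both its hydrogen and the trifluoromethyl group in the product. C5-C7 and C7-C1 each drop to a single bond as drawn, and the unpaired electron is drawn on C5. C5 bears the amide nitrogen. C1 is the other ring neighbour of C7, and the para-methoxyphenyl group stands on the ring carbon next to C1.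

The forecaster expected a clearly exothermic step from the strong new carbon-carbon bond, and it concluded that the transition state should be early. The forecaster argued that the amide nitrogen should stabilise the developing radical at C5. It assumed that the carbonyl would tie up the nitrogen lone pair only in part. The forecaster expected the para-methoxyphenyl group to add electron richness and, mistakenly, to extend delocalisation of the radical, which cannot spread into a group meta to C7. It thought the unsaturated ester side chain would withdraw some electron density but could offer further conjugation, though this chain is also meta to C7, so the radical cannot spread into it either. The open neighbourhood at C7 should cause little hindrance, with slight interference expected from the benzyl group on nitrogen. The forecaster reasoned that dispersion attraction in this large substrate could bring the barrier down further. The forecaster expected the forming C7-C4 bond to remain long at the saddle point since the transition state should be early.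

Now for the numbers. The scale is gas-phase electronic energy, from the separated molecules. The origin of both energies and geometries is OrbMol v2 (a neural network potential).

For the addition at C7, the calculation returns a barrier of 2.3 kcal/mol. The blind forecast of 3.0 kcal/mol for the barrier lies 0.7 kcal/mol over the calculated value. The barrier belongs to one initial conformer.

The energy of the whole step comes with a reaction energy that comes to -24.3 kcal/mol between the isolated, relaxed molecules of the two sides.

Geometry next, ring bonds at C7 to begin with. The drawn ring has C5-C7 of length 1.38 Å at the path's start and C7-C1 measuring 1.39 Å in the path's first minimum. Next to them I note C5-C7 measuring 1.40 Å at the transition state and C7-C1 measuring 1.42 Å in the transition structure. The third picture has a C5-C7 separation of 1.49 Å at the end of the path and C7-C1 measuring 1.51 Å at the path's product end.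

For the new bond the optimised structures have C7-C4 at 1.54 Å at the path's product end and C7-C4 measuring 2.22 Å at the saddle. The forecast of 2.32 Å for C7-C4 is 0.10 Å longer than the calculated value. The potential approximates ωB97M-V/def2-TZVPD. A shift fitted to DFT on related steps raised the energy of the separated reactants by four tenths of a kcal/mol.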